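Which bonds change in `C[N+:6](C)([O-:2])[C:9]1(C2OCCO2)CC[CH2:1]1>>C[N:6](C)[OH:2].C1COC([C:9]2=[CH:1]CC2)O1`, and what are the molecules on each side?

As drawn, from left to right, this step is a Cope elimination.

One bond has to be made, H1-O2, and two have to be broken, H1-C1 and C9-N6. H1 passes from C1 to O2, and C1-C9 rises to a double bond. On the left stands one molecule, an amine oxide. Its nitrogen, N6, carries a formal positive charge and is bonded to O2, which carries a formal negative charge, to two methyl groups and to C9. C9 is a member of a four-membered carbocycle, and besides N6 and its two ring neighbours it bears a dioxolane ring, a five-membered ring with two oxygens, joined through the carbon that lies between those oxygens. C1 is the ring neighbour of C9 that gives up H1; it is a methylene group on the left side and a ring carbon bearing one hydrogen on the right. On the right stand two separate molecules. One is a hydroxylamine, in which N6 carries the two methyl groups and O2, and O2 carries the former H1. The other is a cyclobutene, with C1 and C9 as its alkene carbons and the dioxolane ring on C9. Neither product carries a formal charge.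

Electronic energies in the gas phase are used throughout; each reaction energy is taken between the separate, relaxed molecules of the two sides; the geometries come from B3LYP-D3(BJ)/def2-SVP and stay the same at both levels. The reaction energy of this step is 3.7 kcal/mol at B3LYP/def2-SVP, 14.2 kcal/mol at B3LYP-D3(BJ)/def2-SVP; the shift is +10.5 kcal/mol. Over 81 counted steps of this class, the shift has a median of +8.3 kcal/mol, eight of ten from +6.8 kcal/mol to +10.5 kcal/mol; this step, one of those counted, lies at the upper end of that span. For a further step of this class, add 8.3 kcal/mol to the value at B3LYP/def2-SVP, and the result estimates that step's reaction energy at B3LYP-D3(BJ)/def2-SVP, allowing 2.2 kcal/mol (how far that span reaches from its median); that margin is on the change of level alone. For this step the rule yields 3.7 kcal/mol plus 8.3 kcal/mol, that is 12.0 kcal/mol, where B3LYP-D3(BJ)/def2-SVP gives 14.2 kcal/mol, a gap of 2.2 kcal/mol, inside the margin; the rule aside, 10.5 kcal/mol separates the value at B3LYP/def2-SVP from the value at B3LYP-D3(BJ)/def2-SVP.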